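Bonds to make and break, as drawn in `F/[CH:5]=[CH:7]/[CH:8]=[CH2:6].c1cc(C[CH:1]=[O:2])co1>>F[C@H:5]1[CH:7]=[CH:8][CH2:6][C@@H:1](Cc2ccoc2)[O:2]1`: C6-C1 and C5-O2 form. C1-O2 drops to a single bond, C7-C5 drops to a single bond, C6-C8 drops to a single bond, and C8-C7 rises to a double bond. That is the meta pairing, and it is one of two. The partners are the diene `F/[CH:5]=[CH:7]/[CH:8]=[CH2:6]` and the aldehyde `c1cc(C[CH:1]=[O:2])co1`. The diene has two ends: C5, which carries the fluorine, and C6, the methylene end. The aldehyde offers C1 and O2, and the furan ring hangs off C1 through a methylene link, its own bonds drawn alike on both sides.

The other pairing is `F/[CH:5]=[CH:7]/[CH:8]=[CH2:6].c1cc(C[CH:1]=[O:2])co1>>F[C@@H:5]1[CH:7]=[CH:8][CH2:6][O:2][C@@H:1]1Cc1ccoc1`. Here C5-C1 and C6-O2 form. C5-C7 drops to a single bond, C8-C6 drops to a single bond, C1-O2 drops to a single bond, and C7-C8 rises to a double bond.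

Either way the product is a six-membered ring holding one oxygen, with the double bond between C7 and C8. In the meta product `F[C@H:5]1[CH:7]=[CH:8][CH2:6][C@@H:1](Cc2ccoc2)[O:2]1`, C5 is bonded to the fluorine and to O2, and C1 is bonded to O2 and C6. In the ortho product `F[C@@H:5]1[CH:7]=[CH:8][CH2:6][O:2][C@@H:1]1Cc1ccoc1`, C5 is bonded to the fluorine and to C1, and O2 is bonded to C6. Each pairing also goes by two names, endo and exo, with the same bonds and the opposite configuration at C5: `F[C@@H]1C=CC[C@@H](Cc2ccoc2)O1` for exo meta and `F[C@H]1C=CCO[C@@H]1Cc1ccoc1` for exo ortho. Four paths then leave the same two molecules: endo meta, endo ortho, exo ortho and exo meta. On each one the reacting atoms form a ring of six atoms at the transition state.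

Open questions: how high is each barrier, and what do the pairing and the endo or exo name do to it?

A note on terms: bond orders are Wiberg bond orders in the IAO basis and charges are IAO charges, at B3LYP-D3(BJ)/def2-SVP. How far have the two forming bonds come at each transition state? For the meta pair, on average the two forming bonds stand at 39% of their change in bond order at the transition state of the endo meta path, and on average the two forming bonds stand at 38% of their change in bond order at the transition state of the exo meta path. For the ortho pair, on average the two forming bonds stand at 42% of their change in bond order at the transition state of the endo ortho path, and on average the two forming bonds stand at 42% of their change in bond order at the transition state of the exo ortho path.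

Heights now. Unless the sentence names something else, read every energy as electronic energy at ωB97M-V/def2-TZVP on geometries from B3LYP-D3(BJ)/def2-SVP in the gas phase and every barrier as measured from the separated molecules. Setting the four paths side by side, in rising order of the barrier in electronic energy above the separated molecules at ωB97M-V/def2-TZVP//B3LYP-D3(BJ)/def2-SVP in the gas phase: the endo meta path, 21.1 kcal/mol, and the exo meta path, 21.4 kcal/mol, about the same; the endo ortho path, 25.2 kcal/mol, and the exo ortho path, 25.4 kcal/mol, about the same. Across the series the calculation has a range of 4.3 kcal/mol between the lowest and the highest value of the barrier in electronic energy above the separated molecules at ωB97M-V/def2-TZVP//B3LYP-D3(BJ)/def2-SVP in the gas phase in the series. Inside the meta pair, the barrier in electronic energy above the separated molecules at ωB97M-V/def2-TZVP//B3LYP-D3(BJ)/def2-SVP in the gas phase of the endo meta path and that of the exo meta path lie 0.3 kcal/mol apart, which counts as about the same. The endo meta path and the exo meta path lie too close to name a winner. Across the pairings, the barrier in electronic energy above the separated molecules at ωB97M-V/def2-TZVP//B3LYP-D3(BJ)/def2-SVP in the gas phase of the endo meta path lies 4.1 kcal/mol below that of the endo ortho path.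

What sets the transition states apart? How evenly do the two new bonds come on? Here, in rising order of the synchronicity at the transition state: the endo meta path, 0.74, and the exo meta path, 0.79, about the same; the endo ortho path, 0.86, and the exo ortho path, 0.89, about the same. Which bond is in front on the meta pair? C6-C1 is further along than C5-O2 at the transition state of the endo meta path, and at the transition state of the exo meta path, C6-C1 is further along than C5-O2. And where along the path does each saddle point stand? The transition state of the endo meta path is early, and the transition state of the exo meta path is early. The transition state of the endo ortho path is central, and the transition state of the exo ortho path is central.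

Then the charges at the two diene ends. C5 carries the fluorine on every path. The endo pair shows a charge of 0.29 e on C5 at the transition state of the endo meta path and a charge of 0.14 e on C5 at the transition state of the endo ortho path. The exo pair has a charge of 0.30 e on C5 at the transition state of the exo meta path and a charge of 0.14 e on C5 at the transition state of the exo ortho path. At the methylene end, the endo pair has a charge of -0.30 e on C6 at the transition state of the endo meta path and a charge of -0.13 e on C6 at the transition state of the endo ortho path. The exo pair comes to a charge of -0.30 e on C6 at the transition state of the exo meta path and a charge of -0.13 e on C6 at the transition state of the exo ortho path.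

Now the products: in rising order of the reaction energy in electronic energy between the separate, relaxed molecules of the two sides at ωB97M-V/def2-TZVP//B3LYP-D3(BJ)/def2-SVP in the gas phase: the exo meta path, -37.0 kcal/mol; the endo meta path, -35.5 kcal/mol; the exo ortho path, -29.2 kcal/mol; the endo ortho path, -27.4 kcal/mol.

Does the reaction energy go along with the barrier here?

Among the four paths, in every pair that differs in both, the lower barrier in electronic energy above the separated molecules at ωB97M-V/def2-TZVP//B3LYP-D3(BJ)/def2-SVP in the gas phase goes with the lower reaction energy between the separate, relaxed molecules of the two sides.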